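On seeing `CN(C)/[C:1](=[CH:8]\COC[CH:7]=[CH2:9])[CH:6]=[CH2:4]>>CN(C)[C:1]1=[CH:6][CH2:4][CH2:9][C@H:7]2COC[C@H:8]21`, the forecaster reasoned that the chain C4, C6, C1, C8 would serve as the diene and the terminal alkene C7-C9 as its partner. As drawn, from left to right, this step is an intramolecular Diels-Alder reaction. In the drawing, C1 carries a dimethylamino group and is double-bonded to C8, and C6 is double-bonded to C4. A tether of a methylene, an ether oxygen and a second methylene joins C8 to C7, and C7 is double-bonded to C9. Two bonds form, C8-C7 and C4-C9. C1-C6 rises to a double bond, and C8-C1, C6-C4 and C7-C9 each drop to a single bond. The product holds a five-membered ring containing the ether oxygen, fused to a six-membered carbocycle.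

The forecaster reasoned that the dimethylamino group would raise the diene's highest occupied orbital and make the diene strongly nucleophilic. It expected the largest buildup of electron density on C8 and on the far terminus C4, though in fact the dimethylamino group can donate by resonance only to C8, not to C4. The forecaster argued that C8-C7 would be enforced by the short tether and would join the most nucleophilic diene carbon to the alkene. The two new bonds should therefore differ in length, with C8-C7 considerably shorter and C4-C9 lagging. The forecaster judged that the diene would not be strongly polarized and that the alkene would be neutral. It concluded that the transition state would be central, roughly midway between reactant and product in bonding terms. The forecaster judged the alkene to be an ordinary unactivated partner, so the reaction should not be extremely fast. It expected the entropic help of the tether and the forming five-membered ring to compensate, and it reasoned that the barrier would lie somewhat below that of an intermolecular reaction of an unactivated pair.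

The calculation locates a saddle point with a single imaginary frequency of 476i cm-1. At this saddle point, the optimised structure has C8-C7 measuring 2.27 Å at the transition state. The forecast of 2.12 Å for C8-C7 turned out 0.15 Å too short, which counts as a hit. The opposite end of the diene shows C4-C9 measuring 2.24 Å. The forecast of 2.45 Å for C4-C9 turned out 0.21 Å too long. The finished rings have C8-C7 measuring 1.55 Å at the product end of the path and C4-C9 measuring 1.53 Å.

Distances are one measure of bonding, and electron sharing is another. By bond order is meant the Wiberg bond order in the IAO basis, by charge the IAO charge, at B3LYP-D3(BJ)/def2-SVP. The bond order of C8-C7 at the transition state, 0.32, and that of C4-C9, 0.36, are about the same. Among the bonds present in the reactant, the saddle point carries a bond order of 1.29 for C1-C6 at the transition state and a bond order of 1.38 for C8-C1. The terminal double bonds show a bond order of 1.53 for C6-C4 and a bond order of 1.53 for C7-C9. C8-C7 has made 33% of its change in bond order, and C4-C9 has made 36% of its change in bond order. The two forming bonds have made 34% of their change in bond order on average. As to the position of the saddle point along the path, the blind forecast that the transition state would be central does not hold: this is an early transition state. C4-C9 and C8-C7 are about equally far along at the transition state, with a synchronicity of 0.96 at the transition state. Along the path the bonds change in one stage. Of the stretching of the two forming bonds in the imaginary mode, C4-C9 makes up 61%.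

The charges on the four reacting carbons come next. In the calculation, the diene terminus at the tether carries -0.25 e on C8 at the reactant end of the path, then -0.20 e on C8 at the transition state. The far diene terminus has -0.28 e on C4 at the reactant end of the path, then -0.24 e on C4 at the transition state. The alkene carbon at the tether has -0.14 e on C7 at the reactant end of the path, then -0.14 e on C7 at the transition state. The terminal alkene carbon has -0.29 e on C9 at the reactant end of the path, then -0.30 e on C9 at the transition state.

The energies remain. Unless the sentence names something else, read every energy as electronic energy with zero-point energy at ωB97M-V/def2-TZVP on geometries from B3LYP-D3(BJ)/def2-SVP in the gas phase and every barrier as measured from the minimum at the reactant end of the path. The step as a whole has a reaction energy that comes to -41.1 kcal/mol in electronic energy with zero-point energy between the minima at the two ends of the path at ωB97M-V/def2-TZVP//B3LYP-D3(BJ)/def2-SVP in the gas phase. The climb to the saddle point comes out as a 26.1 kcal/mol barrier in electronic energy with zero-point energy above the minimum at the reactant end of the path at ωB97M-V/def2-TZVP//B3LYP-D3(BJ)/def2-SVP in the gas phase. The blind forecast of 23.5 kcal/mol for the barrier in electronic energy with zero-point energy above the minimum at the reactant end of the path at ωB97M-V/def2-TZVP//B3LYP-D3(BJ)/def2-SVP in the gas phase turned out 2.6 kcal/mol too low.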